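At the reactant end of the path, two separate molecules stand with every bond as drawn. The ring `C[c:9]1[n:7][cH:6][cH:2][n:10][n:1]1` has six members: C9, which carries the methyl group, then N7, C6, C2, N10 and N1, with N1 closing back onto C9. C6 and C2 each carry one hydrogen. The alkene `COC(=O)[C:8](CO)=[CH2:5]` has its double bond between C5, a methylene end, and C8, which carries a hydroxymethyl group and the ester group. The step as drawn reads `C[c:9]1[n:7][cH:6][cH:2][n:10][n:1]1.COC(=O)[C:8](CO)=[CH2:5]>>COC(=O)[C@@:8]1(CO)[C@H:2]2[CH:6]=[N:7][C@:9](C)([N:1]=[N:10]2)[CH2:5]1`. The step drawn here, read from left to right, is a Diels-Alder reaction of an azine with an alkene.

Reading the two sides against each other, two bonds form: C9-C5 and C2-C8. Within the ring, C9 and C2 are separated by N1 and N10 on one side and by N7 and C6 on the other. In the drawn product, C9 and C2 are therefore linked by three two-atom bridges: N1 and N10, N7 and C6, C5 and C8. N1-N10 rises to a double bond. N7-C6 rises to a double bond. C5-C8 drops to a single bond. C9 now holds the methyl group, N1, N7 and C5, while C8 holds C2, C5, the ester group and the hydroxymethyl group. All six atoms of the ring stay in the drawn product, and neither partner loses an atom.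

Tracing C9-C5 and C2-C8 along the path takes two conventions. Bond orders are Wiberg bond orders in the IAO basis and charges are IAO charges. Unless something else is named, an energy here is an electronic energy at B3LYP-D3(BJ)/def2-SVP in the gas phase, and a barrier is counted from the complex of the two partners.

The distances to watch are those between C9 and C5 and between C2 and C8: 4% into the stretch of the path in which the bonds change, the electronic energy at B3LYP-D3(BJ)/def2-SVP in the gas phase stands at 10.7 kcal/mol above the complex of the two partners; C9-C5 is 2.54 Å long (bond order 0.07), C2-C8 is 2.66 Å long (0.05).

Where does the transition state lie on this path? The transition state lies at 53% of the stretch of the path in which the bonds change. How high does it stand? The calculation gives a barrier of 23.5 kcal/mol in electronic energy above the complex of the two partners at B3LYP-D3(BJ)/def2-SVP in the gas phase. Beside it stands a barrier of 24.3 kcal/mol in electronic energy above the complex of the two partners at ωB97M-V/def2-TZVP//B3LYP-D3(BJ)/def2-SVP in the gas phase. How far have the two forming bonds come at this saddle point? The two forming bonds have made 43% of their change in bond order at the transition state, on average: by that measure (under 40% early, over 60% late) it is central; where it lies on the way, in per cent of the stretch, is another measure. The path runs in one stage.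

Beyond the transition state, the atom pairs C9, C5 and C2, C8 are read once again: 98% into the stretch of the path in which the bonds change, the electronic energy at B3LYP-D3(BJ)/def2-SVP in the gas phase stands at 0.5 kcal/mol above the complex of the two partners; C9-C5 is 1.61 Å long (bond order 0.91), C2-C8 is 1.70 Å long (0.85). The point at 98% of that stretch is not the path's end: its energy stands 5.8 kcal/mol above the minimum at the product end of the path. The step comes out with a reaction energy of -5.3 kcal/mol in electronic energy between the minima at the two ends of the path at B3LYP-D3(BJ)/def2-SVP in the gas phase. For steps of this kind the more reliable ωB97M-V/def2-TZVP puts the reaction energy about 6 kcal/mol lower than B3LYP-D3(BJ)/def2-SVP does, which would make it about -11 kcal/mol for this step.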